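Which bonds have to be made and broken here, by their atom labels? You read them off the reaction as drawn: `[CH2:4]=[S+:1][O-:3].C[C:7](C)=[CH:2]C(F)(F)F>>C[C:7]1(C)[CH2:4][S:1][O:3][C@H:2]1C(F)(F)F`. The step drawn here, read from left to right, is a 1,3-dipolar cycloaddition of a sulfine (a thiocarbonyl oxide) to an alkene.

Start on the left. What is the opening molecule? It is the sulfine, three heavy atoms in a row: the methylene carbon C4 is double-bonded to S1, which carries the formal positive charge, and S1 is bonded to O3, which carries the formal negative charge. And its partner? That is an alkene with a double bond between C7 and C2. C7 bears two methyl groups, and C2 bears one hydrogen and the trifluoromethyl group. Now you can name the new bonds: two bonds form, C4-C7 and O3-C2. The methylene end of the sulfine is joined to the carbon with the two methyl groups, and the oxygen end to the carbon with the trifluoromethyl group. What is gone? C4-S1 drops to a single bond, and C7-C2 drops to a single bond. The product is one molecule with a five-membered ring, in the order C7, C4, S1, O3, C2. S1 and O3 carry no formal charge there. C2 is a stereocentre, with its configuration as drawn.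

A reaction energy is the difference between the separate, relaxed molecules of the two sides; only the level of the energy changes: the geometries are those of B3LYP-D3(BJ)/def2-SVP; the comparison is of electronic energies in the gas phase. From B3LYP-D3(BJ)/def2-SVP to ωB97M-V/def2-TZVP this step's reaction energy goes from -43.3 kcal/mol to -33.4 kcal/mol, a shift of +9.9 kcal/mol. In this class, with 512 steps counted, shifts run from +6.5 kcal/mol to +9.6 kcal/mol in eight cases of ten, with a median of +8.1 kcal/mol; this step, one of those counted, lies over that span. As to a further step of the class, add 8.1 kcal/mol to its reaction energy at B3LYP-D3(BJ)/def2-SVP to estimate the one at ωB97M-V/def2-TZVP, give or take 1.6 kcal/mol (how far the span above reaches from its median); that margin is on the change of level alone. For this step the rule yields -43.3 kcal/mol plus 8.1 kcal/mol, that is -35.2 kcal/mol, where ωB97M-V/def2-TZVP gives -33.4 kcal/mol; 1.8 kcal/mol apart, outside the margin.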